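Look at the drawing: `CCOC(=O)C(C)(C)Oc1ccc(-c2[nH]c(=O)c3c[n:9][n:6](-[c:3]4[cH:4]cc(F)c[c:7]4[F:1])[c:5]3[n:2]2)cc1`. Begin with your finger on the ethyl ester at the left end. Its carbonyl carbon sits on a carbon that carries a pair of methyl groups and an ether oxygen, and that oxygen leads into a benzene ring substituted at opposite corners. OrbMol v2 (a neural network potential) yielded the energies and structures. Walk on across that benzene ring and you reach a pyrimidinone, with a ring nitrogen bearing hydrogen and a carbonyl group, fused to a pyrazole. The pyrazole nitrogen N6 holds the last ring of the walk, a difluorophenyl group, through the bond N6-C3. Call that bond the axis, and keep in mind that no bond forms or breaks along this path.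

What moves here? The step is a rotation about the bond that joins two aromatic rings, through the plane. Everything from the pyrazole back to the ester rides along as one block, and the difluorophenyl ring turns against it. Which atoms have to get past each other? Next to the axis, C7 bears a fluorine, C4 bears a hydrogen, C5 belongs to a fused ring and N9 is bare. N6-C3 keeps the value 1.42 Å from start to end. Which partners meet on the way through? In the flat form C5 lines up with C4, and N9 with C7.

Now put your questions to the three points. How far does the ring turn? At the start the twist of one ring against the other is about 55°, at the transition state 2°, at the end about 60°. The torsion angle C5-N6-C3-C7 is -178° in the transition structure. Follow N2, the pyrimidinone nitrogen bonded to C5, and H4, the hydrogen on C4. How near do the atoms come on each edge? Where C5 passes C4, the nearest approach is N2···H4 at 2.15 Å. At the saddle point, where N9 meets C7, N9···F1 is down to 2.59 Å. Does the framework at the axis bend as they pass? The angle N6-C3-C7 reads 123° at the saddle, against 120° at the start and 120° at the end.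

The potential approximates ωB97M-V with def2-TZVPD. With the shape in hand, you can turn to the energies and ask what the passage costs. The measure is gas-phase electronic energy, from the starting form, where nothing else is named. The path crosses a saddle point 4.3 kcal/mol above the start in electronic energy and gives 5.1 kcal/mol as the free energy of activation at 298 K (low modes after Grimme). The path started from a single starting conformer. How do the two sides of the path compare? End minus start comes to 0.2 kcal/mol in electronic energy, and the two count as level. In free energy at 298 K, end minus start is 0.1 kcal/mol. Was every way through followed? A second flat form, C5 beside C7, was left out.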